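Picture what the forecaster had on the desk: the drawn structures, the list of bonds that change, the method and the medium, and the questions. What was missing? Every number of the calculation. You can stand in the same place for a moment. Here is the reaction with its labels: `C=CC[N+:2](=[CH2:6])[O-:5].C=CC[CH:4]=[CH2:9]>>C=CC[N:2]1[CH2:6][CH2:9][C@H:4](CC=C)[O:5]1`. To fix the names, partner A is `C=CC[N+:2](=[CH2:6])[O-:5]`, which bears N2, O5 and C6, and partner B is `C=CC[CH:4]=[CH2:9]`, which bears C4 and C9. C6-C9 forms and O5-C4 forms, and with N2 between C6 and O5 the product holds a ring of five atoms.

How did the reasoning go from there? The forecaster reasoned that the ring would close in one motion. It reasoned that a real barrier should remain, since two pi systems would have to be distorted and brought close. The forecaster judged both molecules to be unactivated, so it expected a climb of middling height above the complex. The forecaster thought that the carbon end of the three-atom unit would be the readier attacker on the terminal methylene. It expected the oxygen to meet a carbon that already carries the allyl chain. The carbon-carbon contact should therefore sit in the usual range for a cycloaddition of this kind, and the carbon-oxygen contact was expected to be somewhat longer. As for the place of the saddle point on the path, the forecaster guessed that it would be central.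

Now you may open the calculation, and geometry comes before energy. At the exo saddle point the reacting atoms form a ring of five atoms, and the carbon-carbon contact there appears as a C6-C9 distance of 2.18 Å at the transition state. The forecast of 2.18 Å for C6-C9 came out exactly right, which counts as a hit. What about the other contact? The optimised structure has an O5-C4 distance of 2.18 Å. For this second length, the forecast of 2.35 Å for O5-C4 came out 0.17 Å too long.

How far have the bonds come at that point? You need a convention for that question: the bond orders are of Wiberg's kind, in the IAO basis and the charges are IAO charges, at B3LYP-D3(BJ)/def2-SVP. With it in hand, C6-C9 stands at 39% of its change in bond order at the transition state, and O5-C4 stands at 32% of its change in bond order. The average is given too: on average the two forming bonds stand at 36% of their change in bond order. The same analysis assigns a synchronicity of 0.91 at the transition state. On the place of the saddle point along the path: the blind forecast that the transition state would be central does not hold: the saddle point is early.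

One question is left, and it is the one you have been waiting for: how high is the climb? A second convention is needed here: the level is ωB97M-V/def2-TZVP//B3LYP-D3(BJ)/def2-SVP in the gas phase and the energies are given in electronic energy, unless something else is named; a barrier is counted from the complex of the two partners. Splitting the saddle point into its two bent molecules shows what bending costs: the electronic distortion energy of partner B at B3LYP-D3(BJ)/def2-SVP in the gas phase, 7.4 kcal/mol, is smaller than that of partner A, 13.5 kcal/mol. Set against this cost is an electronic interaction energy of -15.3 kcal/mol between the two distorted partners at the transition state at B3LYP-D3(BJ)/def2-SVP in the gas phase. The climb itself comes out as a barrier of 14.8 kcal/mol in electronic energy above the complex of the two partners at ωB97M-V/def2-TZVP//B3LYP-D3(BJ)/def2-SVP in the gas phase. The blind forecast of 17.0 kcal/mol for the barrier in electronic energy above the complex of the two partners at ωB97M-V/def2-TZVP//B3LYP-D3(BJ)/def2-SVP in the gas phase came out 2.2 kcal/mol too high.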